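The reactant `C[C:9](=O)[CH:3](C)/[C:8](C)=[CH:2]/C` carries an acetyl group whose carbonyl carbon is C9. C9 is bonded to C3, a carbon with one hydrogen and one methyl group. C3 is in turn bonded to C8, which bears a methyl group and is doubly bonded to C2. C2 carries a hydrogen and a methyl group. In the product `C[C:9](=O)[C:8]1(C)[CH:2](C)[CH:3]1C` the atoms C8, C2 and C3 make up a three-membered ring, and the acetyl group sits on C8.

Which bonds must change to get from one drawing to the other? C3-C2 forms and C9-C8 forms. C3-C9 breaks. C8-C2 drops to a single bond. The acetyl group moves over by one carbon, and the ring closes in the same step.

What would one expect from the drawings alone? The forecaster reasoned that the ground state offers no easy route for an acyl shift joined to a ring closure, so that the barrier should be close to the cost of cleaving a carbon-carbon bond, eased by the bridging acyl group. It reasoned that the methyl groups and the carbonyl group would give some stabilisation to the carbons in the transition region. The forecaster pictured the acyl group sliding across as the opening motion, with C3-C9 stretching while C9-C8 develops. Ring closure was expected to wait, because the forecaster thought that the new C9-C8 bond had to break up the double bond beforehand. The forecaster therefore expected C3-C9 to change before C3-C2, and it expected two distinguishable stages through a single saddle point. Trading a double bond for a small ring should cost energy, the forecaster argued, and this should push the transition state toward the product side.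

Two conventions are needed for the walk along the path. For the energies, what follows is electronic energy at B3LYP-D3(BJ)/def2-SVP in the gas phase wherever nothing else is named, with each barrier counted from the minimum at the reactant end of the path. For the bonds, charges are IAO charges and bond orders are Wiberg bond orders in the IAO basis.

Where is the top of the path, and how do the three bonds that form or break stand there? In the calculation, at 38% of the stretch of the path in which the bonds change the electronic energy at B3LYP-D3(BJ)/def2-SVP in the gas phase is 82.1 kcal/mol above the minimum at the reactant end of the path, with C3-C2 at 2.08 Å (bond order 0.41), C9-C8 at 1.68 Å (0.66), C3-C9 at 1.54 Å (0.86). On the place of the saddle point: the blind forecast that the transition state would be late does not hold: judged by how far the bond changes have come, the transition state is early.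

How high is that top when stated as a barrier? The path's own level yields an 82.1 kcal/mol barrier in electronic energy above the minimum at the reactant end of the path at B3LYP-D3(BJ)/def2-SVP in the gas phase. The second level, on the same geometries, returns a 79.5 kcal/mol barrier in electronic energy above the minimum at the reactant end of the path at ωB97M-V/def2-TZVP//B3LYP-D3(BJ)/def2-SVP in the gas phase. The blind forecast of 52.0 kcal/mol for the barrier in electronic energy above the minimum at the reactant end of the path at B3LYP-D3(BJ)/def2-SVP in the gas phase lies 30.1 kcal/mol under the calculated value.

What is there to look at beyond the top? The bond from C3 to the acetyl carbon is the one to watch, beside the two new bonds. Further toward the product, at 75% of the stretch of the path in which the bonds change the electronic energy at B3LYP-D3(BJ)/def2-SVP in the gas phase is 60.9 kcal/mol above the minimum at the reactant end of the path, with C3-C2 at 1.64 Å (bond order 0.86), C9-C8 at 1.51 Å (0.94), C3-C9 at 1.83 Å (0.42).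

In what sequence do the bonds to the acetyl carbon change? According to the computed bond orders, along the path C9-C8 changes before C3-C9. For the breaking bond, C3-C9 reaches half of its change at 71% of the stretch of the path in which the bonds change. For the ring-closing bond, C3-C2 reaches half of its change at 45% of that stretch. As to these two bonds, the blind forecast that C3-C9 would change before C3-C2 along the path does not hold: along the path C3-C9 lags behind C3-C2.

Does the path fall into separate parts? Regarding its shape, the forecast that the path would run in two stages does not hold: along the path the bonds change in one stage.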